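Notes to self, starting from the groups at the reacting atoms as drawn: `COC(=O)[N-:5]/[N+:2](C)=[N:3]/C.CC[C:8]#[CH:7]>>CC[C:8]1=[CH:7][N:3](C)[N:2](C)[N:5]1C(=O)OC`.

The step drawn here, read from left to right, is a 1,3-dipolar cycloaddition of an azimine to an alkyne.

The azimine is `COC(=O)[N-:5]/[N+:2](C)=[N:3]/C`, an open chain of three nitrogens. N5 at one end carries the formal negative charge and a methoxycarbonyl group, N2 in the middle carries the formal positive charge and a methyl group, and N3 at the other end, double-bonded to N2, has a methyl group of its own. The alkyne is `CC[C:8]#[CH:7]`: C7 is the terminal carbon with its hydrogen, and C8 bears the ethyl group. The product `CC[C:8]1=[CH:7][N:3](C)[N:2](C)[N:5]1C(=O)OC` is one neutral molecule, a five-membered ring of three nitrogens and two carbons. New in it are the single bonds N3-C7 and N5-C8. N3-N2 drops to a single bond. C7-C8, a triple bond in the alkyne, is a double bond in the ring. The formal charges on N2 and N5 are gone. The ethyl group and the methoxycarbonyl group now sit on neighbouring ring atoms, C8 and N5, and the hydrogen on C7 sits next to the methyl group on N3.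

All energies are electronic energies in the gas phase; both levels are run on one set of geometries, from B3LYP-D3(BJ)/def2-SVP; by reaction energy is meant the difference between the separate, relaxed molecules of the two sides.

At M06-2X/def2-TZVP this step's reaction energy is -61.4 kcal/mol; at ωB97M-V/def2-TZVP it is -62.8 kcal/mol, a shift of -1.4 kcal/mol.

Over 413 counted steps of this class, shifts run from -3.7 kcal/mol to -1.8 kcal/mol in eight cases of ten, with a median of -2.8 kcal/mol; this step is among those counted and lies over that span.

Given a further step of the class, the class's rule gives its reaction energy at ωB97M-V/def2-TZVP as the one at M06-2X/def2-TZVP less 2.8 kcal/mol, give or take 1.0 kcal/mol (how far the span above reaches from its median); it is the shift's spread that the margin measures: how near either level comes to the true value is another matter.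

Worked on this step, -61.4 kcal/mol less 2.8 kcal/mol makes -64.2 kcal/mol, where ωB97M-V/def2-TZVP gives -62.8 kcal/mol, 1.4 kcal/mol away, outside the margin.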